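Take the step `FC(F)[CH2:6][OH:8].COC(OC)[C:5](C(F)(F)F)=[O:3]>>FC(F)[CH:6]=[O:8].COC(OC)[C@H:5](C(F)(F)F)[OH:3]` and list the bonds that have to be made and broken. H6-C5 and H8-O3 form; H6-C6 and O8-H8 break. Which atoms give up a hydrogen? C6 gives up H6 and O8 gives up H8, and these two atoms are bonded to each other in the left-hand molecule. Which atoms take a hydrogen? C5 takes H6 and O3 takes H8, and these two are joined by the double bond of the other molecule. What becomes of the two bonds between those pairs? C6-O8 rises to a double bond, and C5-O3 drops to a single bond. Now read the groups off the drawing: C6 carries a difluoromethyl group, while C5 carries a trifluoromethyl group and a carbon with two methoxy groups.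

The step drawn here, read from left to right, is an uncatalysed transfer of two hydrogens from an alcohol to a carbonyl group.

Where do the structures come from? You optimise the saddle point and the minima on both sides at B3LYP-D3(BJ)/def2-SVP in the gas phase, and every other level here is a single point on those structures. That leaves you with two open questions. What does a change of level do to the barrier on this saddle point? And how high is the barrier at each level?

The setting, unless another is named: electronic energy, B3LYP-D3(BJ)/def2-SVP, the gas phase, with a barrier measured from the separated molecules.

Start with the shifts. For the first of the two other levels, in electronic energy in the gas phase, the change from B3LYP-D3(BJ)/def2-SVP to B3LYP/6-31G(d)//B3LYP-D3(BJ)/def2-SVP raises the barrier, counted from the separated molecules, by 10.1 kcal/mol. The remaining level shares its basis set with that one, and in electronic energy in the gas phase, the change from B3LYP-D3(BJ)/def2-SVP to B3LYP-D3(BJ)/6-31G(d)//B3LYP-D3(BJ)/def2-SVP raises the barrier, counted from the separated molecules, by 3.4 kcal/mol.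

And the barriers themselves? One set of structures, the saddle point and the minima on both sides as optimised at B3LYP-D3(BJ)/def2-SVP, gives a barrier in electronic energy above the separated molecules in the gas phase of 14.9 kcal/mol at B3LYP-D3(BJ)/def2-SVP, 25.0 kcal/mol at B3LYP/6-31G(d) and 18.3 kcal/mol at B3LYP-D3(BJ)/6-31G(d).

Now the reaction energies, taken in the same order of levels. For the two sides of the drawn equation, the calculation gives a reaction energy that comes to -0.9 kcal/mol between the separate, relaxed molecules of the two sides, in electronic energy at B3LYP-D3(BJ)/def2-SVP in the gas phase. Then comes a reaction energy that comes to 0.0 kcal/mol between the separate, relaxed molecules of the two sides, in electronic energy at B3LYP/6-31G(d)//B3LYP-D3(BJ)/def2-SVP in the gas phase. The list closes with a reaction energy that comes to 0.1 kcal/mol between the separate, relaxed molecules of the two sides, in electronic energy at B3LYP-D3(BJ)/6-31G(d)//B3LYP-D3(BJ)/def2-SVP in the gas phase. Outside that comparison, ωB97M-V/def2-TZVP, which benchmarks usually find more accurate, gives this step a barrier of 26.0 kcal/mol on the same geometries.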